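`COC[C@@H:4](C)[c:8]1[n:3][o:5][c:7](=O)[o:6]1>>COC[C@@H:4](C)[N:3]=[C:8]=[O:6].O=[C:7]=[O:5]`

`CC[C@@H:4](C)[c:8]1[n:3][o:5][c:7](=O)[o:6]1>>CC[C@@H:4](C)[N:3]=[C:8]=[O:6].O=[C:7]=[O:5]`

Read from left to right, both reactions drawn here are of one class: each is a loss of carbon dioxide from a dioxazolone to an isocyanate (the Lossen type).

Same in both: the core. Each reactant is a dioxazolone, a five-membered ring of two carbons, two oxygens and one nitrogen, with a carbonyl oxygen outside the ring. Going round the ring: C8, N3, O5, C7, O6, back to C8. C7 is the carbonyl carbon. C8 carries the side chain through C4, a stereocentre that also holds a methyl group and a hydrogen. One bond forms and three break, the same ones in both reactions. C4-N3 forms. C4-C8 breaks, N3-O5 breaks and C7-O6 breaks, and the ring is gone. C8-O6 rises to a double bond, and O5-C7 rises to a double bond. The one change is a group on C4: the methoxymethyl member has a methoxymethyl group there, the ethyl member an ethyl group. C4 gains the bond to N3 and loses the bond to C8, which puts the varied group directly on a reacting atom. Products: an isocyanate, with N3, C8 and O6 in a row and the varied group still on C4, and carbon dioxide, built from C7, O5 and the carbonyl oxygen.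

The zero of both barriers is the reactant at its lowest located minimum; no lower barrier is named where the two lie within 1.0 kcal/mol; the energies at both levels rest on the geometries optimised at B3LYP-D3(BJ)/def2-SVP; every barrier below is an electronic energy in the gas phase. At B3LYP-D3(BJ)/def2-SVP the calculation gives 38.2 kcal/mol for the methoxymethyl member and 36.8 kcal/mol for the ethyl member; the gap is 1.4 kcal/mol, and the lower barrier is the ethyl member's. At ωB97M-V/def2-TZVP one finds a barrier of 42.8 kcal/mol for the methoxymethyl member and of 40.9 kcal/mol for the ethyl member; the gap is 1.9 kcal/mol, and the lower barrier is the ethyl member's. Between B3LYP-D3(BJ)/def2-SVP and ωB97M-V/def2-TZVP the two barriers move by +4.6 kcal/mol (the methoxymethyl member) and +4.1 kcal/mol (the ethyl member): the gap (the ethyl member's barrier less the methoxymethyl member's) goes from -1.4 kcal/mol to -1.9 kcal/mol and so moves by 0.5 kcal/mol. For the 269 pairs counted in this class, which 190 reactions make up, a single barrier moves by a median of 3.3 kcal/mol, the gap of a pair by a median of 0.3 kcal/mol, signs left aside; eight of ten gaps stay within 0.7 kcal/mol; 63 of the pairs have a gap that is called at B3LYP-D3(BJ)/def2-SVP: at ωB97M-V/def2-TZVP the order is kept in 34 of these, turned round in 1 and too close to call in 28; this pair is one of those counted. For a further pair of this class, the gap at ωB97M-V/def2-TZVP is estimated as the gap at B3LYP-D3(BJ)/def2-SVP, plus or minus 0.7 kcal/mol in eight cases of ten; against a gap's 0.3 kcal/mol, a barrier's own median move is 3.3 kcal/mol: twice as much or more; none of these numbers says how accurate either level is. With 0.5 kcal/mol, the move of this pair's gap lies within the allowance of 0.7 kcal/mol; the order of the two holds, with the ethyl member the lower at B3LYP-D3(BJ)/def2-SVP as at ωB97M-V/def2-TZVP.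

How often such an estimate holds was counted on some computed cases of the class; for further cases it may hold less often.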